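Which bonds have to change in `[H]/N=[C:7](\N)[C:2](C)(C)[C:5](C)=[O:4]>>[H]/N=[C:7](\N)[O:4][C:5](C)=[C:2](C)C`, and how high is the barrier to that change?

Let us begin with the bonds. C7-O4 has to be made and C2-C7 has to be broken, while C2-C5 and C5-O4 keep their atoms and change in bond order. Steps of two public data sets, computed anew, with the same pattern of forming, breaking and order-changing bonds between the same elements make up its class.

Now take the reactant piece by piece. It is an open chain with no ring. C7 is the carbon of an amidine group: it carries a double bond to an imine nitrogen, which bears one hydrogen, and a single bond to an amino nitrogen. Its third bond runs to C2. C2 is a quaternary carbon: beyond C7 it carries two methyl groups and C5. C5 is a ketone carbon, with a methyl group on it and a double bond to O4. So the amidine carbon and the ketone carbon are both neighbours of C2, and O4 and C7 are three bonds apart along the chain through C5 and C2.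

Three methyl groups sit at the reacting atoms, two on C2 and one on C5, and the two nitrogens sit on C7; none of these groups carries a bond that changes.

In the step, C2-C7 breaks and C7-O4 forms, C2-C5 rises to a double bond and C5-O4 drops to a single bond. New in the product is an enol ether: O4 now links C7 to C5, and C7 bears O4 and its two nitrogens. At the saddle point the reacting atoms C2, C5, O4 and C7 form a ring of four atoms.

Barriers from the minimum at the reactant end of the path, in electronic energy, in the gas phase, on geometries optimised at B3LYP-D3(BJ)/def2-SVP. Between M06-2X/def2-TZVP and ωB97M-V/def2-TZVP this step's barrier moves by -1.1 kcal/mol: from 78.5 kcal/mol to 77.4 kcal/mol. The class's own record, 241 steps computed alike: a median move of -0.4 kcal/mol, eight of ten from -1.3 kcal/mol to +0.7 kcal/mol: this step lies inside that span. Between M06-2X/def2-TZVP and ωB97M-V/def2-TZVP the class's median move is small, -0.4 kcal/mol: on a next step of this class computed alike it is the allowance that counts: 1.1 kcal/mol around the barrier at M06-2X/def2-TZVP with the median added, as in eight of ten or more of these steps. This step's own sum, 78.1 kcal/mol, misses its barrier at ωB97M-V/def2-TZVP by 0.7 kcal/mol: within the allowance; taken as it is, the barrier at M06-2X/def2-TZVP misses that at ωB97M-V/def2-TZVP by 1.1 kcal/mol; this step is itself among the 241 steps counted.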